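Let us put the step on the board: `C[CH2:4][CH:6](C(N)[C:8](O)=[O:3])[OH:1]>>C[CH2:4][C:8](O)(C(N)[CH:6]=[O:1])[OH:3]`.

The forecaster thought of this as one concerted skeletal rearrangement. Let us read the drawing alongside that thought. C6 carries the hydroxyl group O1-H1 and the ethyl group, bound through C4. C8 is the carboxyl carbon with its carbonyl oxygen O3, and a carbon bearing the amino group stands between C6 and C8. C6-C4 breaks and C4-C8 forms; O1-H1 breaks and O3-H1 forms. C6-O1 rises to a double bond and C8-O3 drops to a single bond, so C6 ends as an aldehyde carbon and C8 ends with two hydroxyl groups.

The forecaster pictured the ethyl group shifting across the backbone and H1 making a matching shift across the oxygen framework. The forecaster argued that a carbon-carbon bond would have to break and another form across a ring, and that this would be geometrically awkward. It reasoned that a saturated alkyl group would have no orbital to stabilise a bridging arrangement. The carboxyl carbon was thought to be a weak acceptor until O3 took up a proton. The forecaster assumed that the amino group would give little help, and it expected neither a carbocation nor an anion to assist the shift. The forecaster concluded that all of this would show in the barrier, and it guessed a figure for it.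

The forecaster then turned to the transition state. It expected the carbon migration to be the slow part. The proton should be substantially transferred there, yet still shared between O1 and O3, and the forecaster guessed a length for each of the two bonds to H1. The two carbon-carbon bonds should be of similar length, and the proton should stand roughly midway. The forecaster concluded that the transition state should lie in the central region of the path.

Now we turn to the calculation, where the level is B3LYP-D3(BJ)/def2-SVP in the gas phase and the energies are given in electronic energy, unless something else is named; a barrier is counted from the minimum at the reactant end of the path. It locates a saddle point with a single imaginary frequency of 628i cm-1. The climb to it comes to a barrier of 70.0 kcal/mol in electronic energy above the minimum at the reactant end of the path at B3LYP-D3(BJ)/def2-SVP in the gas phase. The blind forecast of 60.0 kcal/mol for the barrier in electronic energy above the minimum at the reactant end of the path at B3LYP-D3(BJ)/def2-SVP in the gas phase lies 10.0 kcal/mol under the calculated value. For the overall change we write down a reaction energy of 12.8 kcal/mol in electronic energy between the minima at the two ends of the path at B3LYP-D3(BJ)/def2-SVP in the gas phase.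

Let us take the moving hydrogen next. The path opens with O1-H1 measuring 0.97 Å at the reactant end of the path, and then we arrive at O1-H1 measuring 1.46 Å at the transition state. The forecast of 1.15 Å for O1-H1 is 0.31 Å shorter than the calculated value. On the receiving oxygen we read from the other end: the path closes with O3-H1 measuring 0.98 Å at the product end of the path, and stepping back we find O3-H1 measuring 1.06 Å at the transition state. The forecast of 1.30 Å for O3-H1 is 0.24 Å longer than the calculated value.

Now the carbon skeleton, where the reacting atoms form a ring of six atoms at the transition state. The bond being given up opens with C6-C4 measuring 1.54 Å at the reactant end of the path and stands at C6-C4 measuring 2.21 Å at the transition state. The new carbon-carbon bond shows C4-C8 measuring 2.28 Å, on its way to C4-C8 measuring 1.54 Å at the product end of the path. As for what moves in the saddle-point motion, O1-H1 makes up 49% of the stretching of the four forming and breaking bonds in the imaginary mode, and C4-C8 makes up 20% of the stretching of the four forming and breaking bonds in the imaginary mode. C6-C4 makes up 16% of the stretching of the four forming and breaking bonds in the imaginary mode, and O3-H1 makes up 15% of the stretching of the four forming and breaking bonds in the imaginary mode.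

Lengths alone leave us short of a common scale, so we bring in one more convention: the charges are IAO charges and the bond orders are of Wiberg's kind, in the IAO basis. The ethyl carbon carries a charge of -0.25 e on C4 at the reactant end of the path, and we set beside it a charge of -0.40 e on C4 at the transition state. The two carbon-oxygen bonds of the framework show a bond order of 1.51 for C6-O1 and a bond order of 1.28 for C8-O3. Among the four bonds that form and break, the bond order of C4-C8 at the transition state, 0.33, is smaller than that of O3-H1, 0.61, and the bond order of C6-C4 at the transition state, 0.37, is larger than that of O1-H1, 0.25.

How far has each of the four come? O1-H1 has covered 76% of the way to its product bond order at the transition state, and O3-H1 has covered 74% of the way to its product bond order. C6-C4 has covered 63% of the way to its product bond order, and C4-C8 has covered 34% of the way to its product bond order. On average the four forming and breaking bonds stand at 62% of their change in bond order. The blind forecast that the transition state would be central does not hold: the transition state is late.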